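In the diene `[CH2:2]=[CH:1][C:3](=[CH2:7])C(C)(C)C` a tert-butyl group sits on C3, the inner carbon that carries the methylene end C7, while the other inner carbon C1 carries the methylene end C2. In the alkene `[CH2:8]=[CH:6][N+](=O)[O-]` the nitro group sits on C6, and C8 is an unsubstituted methylene end. The product `CC(C)(C)[C:3]1=[CH:1][CH2:2][CH2:8][C@H:6]([N+](=O)[O-])[CH2:7]1` is a six-membered carbocycle, so two bonds must form: C2-C8 forms and C7-C6 forms. In the same step C1-C3 rises to a double bond, and each of C2-C1, C3-C7 and C8-C6 drops to a single bond. The reacting atoms form a ring of six at the saddle point, in the exo arrangement.

The forecaster reasoned that the nitro group would make the alkene a very good acceptor and that the tert-butyl group would make the diene a reasonable donor. It reasoned that this electronic pairing should bring the barrier below that of an unsubstituted diene and alkene. The forecaster thought the tert-butyl group would perturb the transition state only slightly, since it would not sit directly on a forming bond. For the reaction energy the forecaster argued that trading two pi bonds for two sigma bonds should release much energy, and that the substituted ring alkene should add some stabilisation.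

A convention comes before any energy: what follows is electronic energy at ωB97M-V/def2-TZVP on geometries from B3LYP-D3(BJ)/def2-SVP in the gas phase wherever nothing else is named, with each barrier counted from the separated molecules. For this saddle point the calculation gives a 13.8 kcal/mol barrier in electronic energy above the separated molecules at ωB97M-V/def2-TZVP//B3LYP-D3(BJ)/def2-SVP in the gas phase. On the height of the step, the blind forecast of 14.0 kcal/mol for the barrier in electronic energy above the separated molecules at ωB97M-V/def2-TZVP//B3LYP-D3(BJ)/def2-SVP in the gas phase was 0.2 kcal/mol too high, which counts as a hit. The blind forecast of -38.0 kcal/mol for the reaction energy in electronic energy between the separate, relaxed molecules of the two sides at ωB97M-V/def2-TZVP//B3LYP-D3(BJ)/def2-SVP in the gas phase was 16.2 kcal/mol too high.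

The same saddle point can be quoted in other kinds of energy. With vibrational corrections, going from electronic energy to electronic energy with zero-point energy at B3LYP-D3(BJ)/def2-SVP in the gas phase raises the barrier, counted from the separated molecules, by 2.0 kcal/mol. Next, going from electronic energy to enthalpy at B3LYP-D3(BJ)/def2-SVP in the gas phase raises the barrier, counted from the separated molecules, by 1.2 kcal/mol. The harmonic free energy comes out as a 28.9 kcal/mol barrier in free energy (harmonic, 1 atm) above the separated molecules at ωB97M-V/def2-TZVP//B3LYP-D3(BJ)/def2-SVP in the gas phase. With the low modes treated separately the result is a 29.6 kcal/mol barrier in free energy (low modes after Grimme, 1 atm) above the separated molecules at ωB97M-V/def2-TZVP//B3LYP-D3(BJ)/def2-SVP in the gas phase. The standard state of a free energy for dissolved species is a fixed concentration of one mole per litre for each species, in place of a fixed gas pressure. In that standard state the computed value is a 27.7 kcal/mol barrier in free energy (low modes after Grimme, 1 M) above the separated molecules at ωB97M-V/def2-TZVP//B3LYP-D3(BJ)/def2-SVP in the gas phase.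

The level of theory is the next variable: keeping the structures of the saddle point and of the minima on both sides as B3LYP-D3(BJ)/def2-SVP gave them, the barrier in electronic energy above the separated molecules in the gas phase is 5.7 kcal/mol at B3LYP-D3(BJ)/def2-SVP, 7.0 kcal/mol at PBE0-D3(BJ)/def2-TZVP, 14.0 kcal/mol at ωB97X-D/def2-TZVP and 13.8 kcal/mol at ωB97M-V/def2-TZVP. Against the geometry's own level, in electronic energy in the gas phase, the change from B3LYP-D3(BJ)/def2-SVP to PBE0-D3(BJ)/def2-TZVP//B3LYP-D3(BJ)/def2-SVP raises the barrier, counted from the separated molecules, by 1.4 kcal/mol. Likewise, in electronic energy in the gas phase, the change from B3LYP-D3(BJ)/def2-SVP to ωB97X-D/def2-TZVP//B3LYP-D3(BJ)/def2-SVP raises the barrier, counted from the separated molecules, by 8.3 kcal/mol. The medium comes at the end: going from the gas phase to a conductor-like polarizable continuum model of toluene at B3LYP-D3(BJ)/def2-SVP, in electronic energy, moves the barrier, counted from the separated molecules, by 0.0 kcal/mol, which counts as about the same. For the second medium, going from the gas phase to a conductor-like polarizable continuum model of acetonitrile at B3LYP-D3(BJ)/def2-SVP, in electronic energy, moves the barrier, counted from the separated molecules, by 0.0 kcal/mol, which counts as about the same.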